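`COc1ccc(/[CH:6]=[CH:9]/[CH2:2][SiH3:7])cc1`

Si7-C6 has to form and Si7-C2 has to break in `COc1ccc(/[CH:6]=[CH:9]/[CH2:2][SiH3:7])cc1>>COc1ccc([C@H:6]([CH:9]=[CH2:2])[SiH3:7])cc1`. As drawn, from left to right, this step is a 1,3-silyl shift of an allylsilane. Reading the drawing carefully, for my own later sanity: on the left, silicon sits on the methylene carbon C2, C2 is joined to C9, and C9-C6 is the double bond. C6 carries the aryl ring, and that ring has a methoxy group para to C6. On the right, silicon sits on C6, which keeps the ring and its hydrogen and now bears four different groups. Silicon holds its three hydrogens on both sides. C9-C6 drops to a single bond and C2-C9 rises to a double bond.

Open questions for the saddle point: how far is silicon from each carbon, how far has each bond come, and where does the structure lie between the two ends? Which atoms take up charge as silicon crosses the chain? How high is the climb, and where does the step end?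

Distances come first. The two reference lengths are Si7-C2 measuring 1.90 Å at the reactant end of the path and Si7-C6 measuring 1.92 Å at the product end of the path. The optimised saddle structure has Si7-C6 at 2.34 Å and Si7-C2 at 2.41 Å at the transition state.

Now for how far each bond has come. Bond orders are Wiberg bond orders in the IAO basis and charges are IAO charges, at B3LYP-D3(BJ)/def2-SVP. Silicon's two contacts appear as Si7-C6 with a bond order of 0.24 at the transition state and Si7-C2 with a bond order of 0.21. In the carbon chain, the same structure has C2-C9 with a bond order of 1.31 and C9-C6 with a bond order of 1.21. In the calculation, Si7-C6 stands at 26% of its change in bond order, and Si7-C2 stands at 79% of its change in bond order. At the transition state, Si7-C6 is less advanced than Si7-C2. Where does that put the structure overall? On average the two forming and breaking bonds stand at 53% of their change in bond order at the transition state, and this is a central transition state. Along the path the bonds change in one stage.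

Charge next, always as a pair for each atom. For the migrating silicon, the calculation places 0.63 e on Si7 at the reactant end of the path and 0.73 e on Si7 at the transition state. The carbon that silicon leaves has -0.51 e on C2 at the reactant end of the path and -0.42 e on C2 at the transition state. The carbon that silicon reaches has -0.15 e on C6 at the reactant end of the path and -0.26 e on C6 at the transition state.

Last come the energies. Unless something else is named, an energy here is an electronic energy at ωB97M-V/def2-TZVP on geometries from B3LYP-D3(BJ)/def2-SVP in the gas phase, and a barrier is counted from the minimum at the reactant end of the path. The climb to the saddle point comes out as a 47.8 kcal/mol barrier in electronic energy above the minimum at the reactant end of the path at ωB97M-V/def2-TZVP//B3LYP-D3(BJ)/def2-SVP in the gas phase. For the end of the step, the calculation gives a reaction energy of 4.6 kcal/mol in electronic energy between the minima at the two ends of the path at ωB97M-V/def2-TZVP//B3LYP-D3(BJ)/def2-SVP in the gas phase.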